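The question is which bonds change in the step `CO[C:7](=[CH2:4])[N-:3][N+:5]#[C:9]c1cccnc1>>CO[C:7]1=[N:3][N:5]=[C:9](c2cccnc2)[CH2:4]1`, where its transition state lies and how high its barrier is.

C9 carries the pyridine ring and is triply bonded to N5, which bears the formal positive charge. N3, with the formal negative charge, links N5 to C7. C7 carries the methoxy group and is doubly bonded to C4, a methylene end. C4, C7, N3, N5 and C9 thus form an open chain with C9 and C4 at its two ends.

The step drawn here, read from left to right, is a 1,5-electrocyclisation of an N-vinyl nitrile imine.

In the drawing, one bond forms, C9-C4, and none breaks. The product is a five-membered ring that holds two bonded nitrogens. The remaining changes are a shift of bonds along the chain: N3-C7 rises to a double bond, C7-C4 drops to a single bond, and C9-N5 drops to a double bond.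

Three things remain open. How far has C9-C4 come at the transition state? How far have the bonds along the chain moved with it? And do the two chain ends change in charge on the way there?

The optimised saddle point has a single imaginary frequency of 361i cm-1. The forming bond shows C9-C4 at 2.50 Å at the transition state, beside C9-C4 at 1.51 Å at the product end of the path. In what comes next, the charges are IAO charges and the bond orders are of Wiberg's kind, in the IAO basis, at B3LYP-D3(BJ)/def2-SVP. C9-C4 has made 24% of its change in bond order at the transition state, with a bond order of 0.29 for C9-C4. Along the chain stand a bond order of 1.24 for N3-C7, a bond order of 2.00 for C9-N5 and a bond order of 1.49 for C7-C4. The bond between the two nitrogens stands at a bond order of 1.36 for N3-N5.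

For the end that bears the ring, the calculation has 0.06 e on C9 at the reactant end of the path, then 0.04 e on C9 at the transition state. For the methylene end, it has -0.44 e on C4 at the reactant end of the path, then -0.43 e on C4 at the transition state.

Where, then, does the transition state lie between reactant and product? This is an early transition state. The path has a single stage.

How high is the climb to it? Unless something else is named, barriers are counted from the minimum at the reactant end of the path and given in electronic energy, in the gas phase, at PBE0-D3(BJ)/def2-SVP//B3LYP-D3(BJ)/def2-SVP. For this step the calculation finds a barrier of 13.6 kcal/mol above the minimum at the reactant end of the path, in electronic energy at PBE0-D3(BJ)/def2-SVP//B3LYP-D3(BJ)/def2-SVP in the gas phase. And where does the step end? It arrives at a reaction energy of -50.6 kcal/mol between the minima at the two ends of the path, in electronic energy at PBE0-D3(BJ)/def2-SVP//B3LYP-D3(BJ)/def2-SVP in the gas phase.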